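Bonds to make and break in `CC/[C:5]([CH-:1][N+:8]#[C:9]C)=[N:7]\C>>CC[c:5]1[cH:1][n:8][c:9](C)[n:7]1C`: C9-N7 forms, and nothing breaks as drawn. Reading the rest off the drawing, C5-N7 drops to a single bond and C1-C5 rises to a double bond. C9-N8 is drawn triple on the left, and in a Kekulé form of the ring on the right it is double. The left side carries a formal plus on N8 and a formal minus on C1, and the right side has no formal charges. The new bond closes a five-membered ring of C1, C5, N7, C9 and N8. The ethyl group stays on C5, and the methyl groups stay on N7 and C9.

As drawn, from left to right, this step is a ring closure of a C-imidoyl nitrile ylide to an imidazole.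

Note on the geometries: the saddle point and both minima were optimised at B3LYP-D3(BJ)/def2-SVP, and every other level here is a single point on those geometries. Open questions for later me: how high is the barrier at each level, how far does it shift from one level to the next, and what is the reaction energy at each?

What follows is electronic energy at B3LYP-D3(BJ)/def2-SVP in the gas phase wherever nothing else is named, with each barrier counted from the minimum at the reactant end of the path.

Shifts come first. The levels fall into two pairs, each pair one functional on two basis sets, plus one level left over. Taking the first pair, in electronic energy in the gas phase, the change from B3LYP-D3(BJ)/def2-SVP to M06-2X/6-31G(d)//B3LYP-D3(BJ)/def2-SVP moves the barrier, counted from the minimum at the reactant end of the path, by 0.6 kcal/mol, which counts as about the same. For its partner, in electronic energy in the gas phase, the change from B3LYP-D3(BJ)/def2-SVP to M06-2X/6-311+G(d,p)//B3LYP-D3(BJ)/def2-SVP moves the barrier, counted from the minimum at the reactant end of the path, by 0.7 kcal/mol, which counts as about the same. Opening the second pair, in electronic energy in the gas phase, the change from B3LYP-D3(BJ)/def2-SVP to ωB97X-D/def2-SVP//B3LYP-D3(BJ)/def2-SVP moves the barrier, counted from the minimum at the reactant end of the path, by 0.1 kcal/mol, which counts as about the same. For its partner, in electronic energy in the gas phase, the change from B3LYP-D3(BJ)/def2-SVP to ωB97X-D/6-311+G(d,p)//B3LYP-D3(BJ)/def2-SVP moves the barrier, counted from the minimum at the reactant end of the path, by 0.0 kcal/mol, which counts as about the same. For the level left over, in electronic energy in the gas phase, the change from B3LYP-D3(BJ)/def2-SVP to PBE0-D3(BJ)/def2-TZVP//B3LYP-D3(BJ)/def2-SVP moves the barrier, counted from the minimum at the reactant end of the path, by 0.3 kcal/mol, which counts as about the same.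

Now the barriers themselves, in that order. The geometry's own level puts the saddle point at a 1.4 kcal/mol barrier in electronic energy above the minimum at the reactant end of the path at B3LYP-D3(BJ)/def2-SVP in the gas phase. The first pair opens with a 2.0 kcal/mol barrier in electronic energy above the minimum at the reactant end of the path at M06-2X/6-31G(d)//B3LYP-D3(BJ)/def2-SVP in the gas phase. Its partner has a 2.1 kcal/mol barrier in electronic energy above the minimum at the reactant end of the path at M06-2X/6-311+G(d,p)//B3LYP-D3(BJ)/def2-SVP in the gas phase. The second pair opens with a 1.3 kcal/mol barrier in electronic energy above the minimum at the reactant end of the path at ωB97X-D/def2-SVP//B3LYP-D3(BJ)/def2-SVP in the gas phase. Its partner has a 1.4 kcal/mol barrier in electronic energy above the minimum at the reactant end of the path at ωB97X-D/6-311+G(d,p)//B3LYP-D3(BJ)/def2-SVP in the gas phase. The level left over has a 1.7 kcal/mol barrier in electronic energy above the minimum at the reactant end of the path at PBE0-D3(BJ)/def2-TZVP//B3LYP-D3(BJ)/def2-SVP in the gas phase.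

Reaction energies, same order again. The geometry's own level gives a -62.2 kcal/mol reaction energy in electronic energy between the minima at the two ends of the path at B3LYP-D3(BJ)/def2-SVP in the gas phase. The first pair opens with a -69.9 kcal/mol reaction energy in electronic energy between the minima at the two ends of the path at M06-2X/6-31G(d)//B3LYP-D3(BJ)/def2-SVP in the gas phase. Its partner has a -67.5 kcal/mol reaction energy in electronic energy between the minima at the two ends of the path at M06-2X/6-311+G(d,p)//B3LYP-D3(BJ)/def2-SVP in the gas phase. The second pair opens with a -70.7 kcal/mol reaction energy in electronic energy between the minima at the two ends of the path at ωB97X-D/def2-SVP//B3LYP-D3(BJ)/def2-SVP in the gas phase. Its partner has a -67.9 kcal/mol reaction energy in electronic energy between the minima at the two ends of the path at ωB97X-D/6-311+G(d,p)//B3LYP-D3(BJ)/def2-SVP in the gas phase. The level left over has a -67.0 kcal/mol reaction energy in electronic energy between the minima at the two ends of the path at PBE0-D3(BJ)/def2-TZVP//B3LYP-D3(BJ)/def2-SVP in the gas phase.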